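A: In `C/[N:5]=[C:6](\c1ccc(-c2ccccc2)cc1)[N:9]=[N+:3]=[N-:8]>>C[n:5]1[c:6](-c2ccc(-c3ccccc3)cc2)[n:9][n:3][n:8]1` one bond has to be made, N5-N8, and none has to be broken outright. Besides that, with the product in its Kekulé form, the order of three other bonds has to change: C6-N9 gains double-bond character, and N5-C6 and N3-N9 drop to single bonds; N3-N8 stays formally double, though its computed order changes too.

B: Walk me through the atoms as drawn on the left.

A: N5 carries the methyl group and stands double-bonded to C6. C6 bears the biphenyl group and is singly bonded to N9. From N9 the azide chain runs through N3 to N8, with double bonds drawn along it, so N8 is the terminal atom of that chain.

B: And on the right?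

A: The same atoms stand in a ring, N5, C6, N9, N3 and N8, with the methyl group on N5 and the biphenyl group on C6. That ring has five members, four of them nitrogen and one carbon. N5-N8 is the bond that closes it. As drawn, from left to right, this step is an azide-tetrazole ring closure.

B: Then N8, the end of the chain, has to bond to the nitrogen that carries the methyl group. Which conventions do we work with?

A: The level is B3LYP-D3(BJ)/def2-SVP in the gas phase and the energies are given in electronic energy, unless something else is named; a barrier is counted from the minimum at the reactant end of the path. Bond orders are Wiberg bond orders in the IAO basis and charges are IAO charges.

B: Then the open questions. How high does the path climb, and how does N5-N8 develop along it? How many stages does the path have?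

A: The path has a single stage.

B: Where along it does the transition state lie?

A: The transition state lies at 32% of the stretch of the path in which the bonds change. Judged by how far the bond changes have come, the transition state is early.

B: How far apart are N5 and N8 at that saddle point?

A: In the calculation, at 32% of the stretch of the path in which the bonds change the electronic energy at B3LYP-D3(BJ)/def2-SVP in the gas phase is 13.0 kcal/mol above the minimum at the reactant end of the path, with N5-N8 at 2.20 Å (bond order 0.32).

B: How high is the barrier at each level we have?

A: The calculation finds a barrier of 13.0 kcal/mol in electronic energy above the minimum at the reactant end of the path at B3LYP-D3(BJ)/def2-SVP in the gas phase, and beside it a barrier of 13.9 kcal/mol in electronic energy above the minimum at the reactant end of the path at ωB97M-V/def2-TZVP//B3LYP-D3(BJ)/def2-SVP in the gas phase.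

B: Where does N5-N8 reach the midpoint of its change?

A: N5-N8 reaches half of its change at 58% of the stretch of the path in which the bonds change.

B: And what stands between N5 and N8 near the close of that stretch?

A: At 96% of the stretch of the path in which the bonds change the electronic energy at B3LYP-D3(BJ)/def2-SVP in the gas phase is 11.3 kcal/mol below the minimum at the reactant end of the path, with N5-N8 at 1.46 Å (bond order 1.10). At 96% of that stretch the path is not yet at its end: the energy there lies 6.9 kcal/mol above the minimum at the product end of the path. Next comes a reaction energy of -18.2 kcal/mol in electronic energy between the minima at the two ends of the path at B3LYP-D3(BJ)/def2-SVP in the gas phase.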